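`[CH:6]#[N+:3][O-:2].C/[N:9]=[CH:8]/CC(F)(F)F>>C[N:9]1[CH:6]=[N:3][O:2][C@@H:8]1CC(F)(F)F`

`C=C[C:6]#[N+:3][O-:2].C/[N:9]=[CH:8]/CC(F)(F)F>>C=C[C:6]1=[N:3][O:2][C@@H:8](CC(F)(F)F)[N:9]1C`

Read from left to right, both reactions drawn here are of one class: each is a 1,3-dipolar cycloaddition of a nitrile oxide to an imine.

The single change between the two structures is the group on C6 of the nitrile oxide: a hydrogen atom in the hydrogen member, a vinyl group in the vinyl member. C6 is a reacting atom: the changed group stands directly on an atom that gains a bond. In both nitrile oxides, C6 is triply bonded to N3, which carries a formal positive charge, and N3 is singly bonded to O2, which carries a formal negative charge. The imine is the same in both reactions: N9 bears a methyl group and is doubly bonded to C8, and C8 bears one hydrogen atom and a methylene group that ends in a trifluoromethyl group. Two new bonds form, C6-N9 and O2-C8, and no bond breaks. C6-N3 is drawn double in the products, and N9-C8 drops to a single bond. The carbon-carbon double bond of the vinyl group stands outside the reacting atoms and is drawn intact in its product. Each product is a neutral five-membered ring of O2, N3, C6, N9 and C8, with the methyl group on N9 and the trifluoroethyl side chain on C8, now a stereocentre; C6 carries the hydrogen atom in the hydrogen member and the vinyl group in the vinyl member.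

A barrier means, for both members, the height above the separated molecules; at 1.0 kcal/mol or less a gap counts as too close to call; electronic energy and the gas phase apply to every barrier here; both levels use one set of geometries, optimised at B3LYP-D3(BJ)/def2-SVP. The hydrogen member's barrier stands at 14.9 kcal/mol and the vinyl member's at 11.2 kcal/mol at M06-2X/def2-TZVP, a gap of 3.7 kcal/mol with the vinyl member as the lower. For the hydrogen member the barrier at ωB97M-V/def2-TZVP is 13.1 kcal/mol, for the vinyl member it is 8.8 kcal/mol; between the two lies a gap of 4.3 kcal/mol, the vinyl member being the lower. From M06-2X/def2-TZVP to ωB97M-V/def2-TZVP the hydrogen member's barrier moves by -1.8 kcal/mol and the vinyl member's by -2.4 kcal/mol; with its sign, as the vinyl member's barrier less the hydrogen member's, the gap reads -3.7 kcal/mol and then -4.3 kcal/mol: a move of 0.6 kcal/mol. With 79 pairs of 66 reactions of this class counted, by size, the median move is 2.6 kcal/mol for a barrier and 0.7 kcal/mol for a gap, and eight gaps of ten move by 1.0 kcal/mol or less; the order that is called at M06-2X/def2-TZVP, in 63 pairs, stands at ωB97M-V/def2-TZVP in 55, is turned round in none and is too close to call in 8; this pair is one of those counted. If a further pair of this class is in question, carry the gap over from M06-2X/def2-TZVP to ωB97M-V/def2-TZVP unchanged and allow 1.0 kcal/mol, which covers eight cases of ten; against a gap's 0.7 kcal/mol, a barrier's own median move is 2.6 kcal/mol: twice as much or more; the 1.0 kcal/mol comes from the spread of the gaps' moves and says nothing of the error of either level. This pair's gap moves by 0.6 kcal/mol, within the allowance of 1.0 kcal/mol; and the order stands: the lower barrier is the vinyl member's at M06-2X/def2-TZVP and at ωB97M-V/def2-TZVP.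

How often such an estimate holds was counted on some computed cases of the class; for further cases it may hold less often.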